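Let us begin with what the forecaster could see: the structures, the bonds that change, the level, the medium and the question asked. Every number of the calculation stayed hidden from it. So we write the step on the board as it stood on that page: `C[C:5][Cl:9].C[SiH:7](C)c1cccc(C(F)(F)F)c1>>C[C@@H:5]([Cl:9])[Si:7](C)(C)c1cccc(C(F)(F)F)c1`.

As drawn, from left to right, this step is an insertion of a singlet carbene into the Si-H bond of a hydrosilane.

Partner A is `C[C:5][Cl:9]`, which bears C5 and Cl9, and partner B is `C[SiH:7](C)c1cccc(C(F)(F)F)c1`, which bears Si7 and H7.

Let us read the drawing slowly. On the left, C5 carries a methyl group and Cl9. Si7 carries two methyl groups, H7 and an aryl ring with a trifluoromethyl group. On the right, C5 carries the methyl group, Cl9, the former H7 and the silyl group. C5-Si7 forms and C5-H7 forms, while Si7-H7 breaks, all in the same step.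

The forecaster reasoned from those structures alone. It reasoned that the lone pairs on Cl9 would donate into the empty orbital on C5, and it thought that this would make the carbene less hungry for the hydrogen. It expected the chlorine to raise the barrier relative to a simple alkylcarbene. The forecaster judged that the aryl ring with its trifluoromethyl group would make Si7-H7 somewhat less hydridic, and it thought that the two methyl groups on Si7 would partly compensate. It expected the barrier above the complex of the two partners to come from the balance of these effects. The forecaster reasoned that an exothermic step should have an early transition state, with bond making hardly started. It expected Si7-H7 to be stretched only modestly from its normal length, and it expected C5-H7 to be still long.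

Now we turn to the calculation. We take the shape of the saddle point and leave its height for later. H7 has to travel from Si7 to C5, so we follow that atom along the path.

At the carbon end, the saddle point shows a C5-H7 distance of 2.11 Å at the transition state. The forecast of 1.55 Å for C5-H7 was 0.56 Å too short. Next on the path comes a C5-H7 distance of 1.10 Å at the product end of the path.

On the silicon side, the path opens with an Si7-H7 distance of 1.49 Å at the reactant end of the path, and the saddle point has an Si7-H7 distance of 1.51 Å at the transition state. The forecast of 1.65 Å for Si7-H7 was 0.14 Å too long.

The remaining bond has a C5-Si7 distance of 2.72 Å, and the path closes with a C5-Si7 distance of 1.91 Å at the product end of the path.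

What does the motion across the saddle point look like? The optimised structure has a single imaginary frequency of 81i cm-1. Of the stretching of the three forming and breaking bonds in the imaginary mode, C5-Si7 makes up 55%. On the same count, of the stretching of the three forming and breaking bonds in the imaginary mode, C5-H7 makes up 45%, and of the stretching of the three forming and breaking bonds in the imaginary mode, Si7-H7 makes up 0%.

Now for the height of the pass. Before any energy goes on the board, we fix our convention: barriers are counted from the complex of the two partners; unless something else is named they are given in electronic energy, in the gas phase, at ωB97M-V/def2-TZVP//B3LYP-D3(BJ)/def2-SVP. Over the whole path the calculation gives a reaction energy of -85.2 kcal/mol in electronic energy between the minima at the two ends of the path at ωB97M-V/def2-TZVP//B3LYP-D3(BJ)/def2-SVP in the gas phase.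

What do the partners pay in shape to reach the saddle point? The electronic distortion energy of partner B at B3LYP-D3(BJ)/def2-SVP in the gas phase, 1.5 kcal/mol, is larger than that of partner A, 0.3 kcal/mol. Across the gap between them stands an electronic interaction energy of -8.4 kcal/mol between the two distorted partners at the transition state at B3LYP-D3(BJ)/def2-SVP in the gas phase.

How high is the pass itself? Keeping the structures of the saddle point and of the minima on both sides as B3LYP-D3(BJ)/def2-SVP gave them, the barrier in electronic energy above the complex of the two partners in the gas phase is 3.2 kcal/mol at B3LYP-D3(BJ)/def2-SVP, 1.8 kcal/mol at B3LYP/6-31G(d), 1.9 kcal/mol at B3LYP-D3(BJ)/def2-TZVP, 2.7 kcal/mol at M06-2X/def2-TZVP and 2.4 kcal/mol at ωB97M-V/def2-TZVP. The blind forecast of 5.0 kcal/mol for the barrier in electronic energy above the complex of the two partners at ωB97M-V/def2-TZVP//B3LYP-D3(BJ)/def2-SVP in the gas phase was 2.6 kcal/mol too high.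

For the bonds themselves we need another convention: the charges are IAO charges and the bond orders are of Wiberg's kind, in the IAO basis, at B3LYP-D3(BJ)/def2-SVP. The bond order of C5-Si7 at the transition state, 0.14, and that of C5-H7, 0.11, are about the same. The bond under attack has an Si7-H7 bond order of 0.81 at the transition state, and the bond to chlorine stands at a C5-Cl9 bond order of 1.26. Between the partners, partner B has given up 0.04 e of charge at the transition state, and partner A has taken up 0.04 e of charge at the transition state.

Let us put the progress of each bond on the board. C5-Si7 has made 15% of its change in bond order at the transition state, and C5-H7 has made 11% of its change in bond order. For the bond that breaks, Si7-H7 has made 13% of its change in bond order. At the transition state, Si7-H7 and C5-H7 are about equally far along. On average the three forming and breaking bonds stand at 13% of their change in bond order at the transition state, and the calculation has a synchronicity of 0.92 at the transition state. The blind forecast that the transition state would be early holds: the transition state is early.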